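What should I make of the barrier of this hydrogen transfer, and what margin do I keep for a further step of its kind?

Start with the groups at the reacting atoms, which can be read off the drawing: `C[C:3](C)=[CH2:8].[H]/N=N/[CH2:7][CH3:2]>>[H]/N=N/[CH:7]=[CH2:2].C[CH:3](C)[CH3:8]`. The class of this step gathers steps that start from two molecules, drawn from a public data set and recomputed at one level, in each of which, as here, two carbon-hydrogen bonds form, two carbon-hydrogen bonds break, a carbon-carbon single bond becomes a double bond and a carbon-carbon double bond becomes a single bond. Membership goes by the changing bonds and by which of them share an atom, not by what else the molecules bear; the largest member has 10 non-hydrogen atoms.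

On the left stand two molecules. The first is isobutene: C3 carries two methyl groups and is doubly bonded to C8, a methylene end that carries two hydrogens. The second is ethyldiazene, with a nitrogen-nitrogen double bond, a hydrogen on one nitrogen and an ethyl group on the other. In that ethyl group, C7 is the carbon joined to nitrogen; it bears H7 and one further hydrogen. Its neighbour C2 is the methyl carbon, bearing H2 and two further hydrogens. The diazene group sits directly on C7, one of the two carbons that give up a hydrogen.

Two hydrogens change carbons in this step. H7-C7 breaks and C3-H7 forms; H2-C2 breaks and C8-H2 forms. At the saddle point the reacting atoms form a ring of six atoms. C7-C2 rises to a double bond, and C3-C8 drops to a single bond. The products are a vinyl diazene, in which C7 bears one hydrogen and C2 bears two, and isobutane, in which C3 bears the former H7 beside its two methyl groups and C8 is a third methyl group, now bearing the former H2.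

One level throughout, B3LYP-D3(BJ)/def2-SVP, geometries and harmonic frequencies included; 298.15 K, ideal gases at 1 atm each; in this class two molecules meet at the saddle point; each barrier is taken from the separated molecules. A Gibbs free energy of activation adds to the electronic barrier the changes in zero-point energy, thermal enthalpy and, times minus the temperature, entropy. This step's barrier goes from 40.3 kcal/mol in electronic energy to 49.3 kcal/mol in free energy: by +9.0 kcal/mol. Taken alone the entropy term amounts to +12.9 kcal/mol; joining two freely moving molecules into one unit at the saddle point trades translation and rotation for vibration. 74 of this class's steps give a median correction of +8.1 kcal/mol; their middle four fifths span +7.2 kcal/mol to +9.0 kcal/mol; the step told here lies at the upper end of that range. For a further step of the class: its electronic barrier plus 8.1 kcal/mol, margin 0.9 kcal/mol: enough in at least four of five counted steps. Here: 48.4 kcal/mol by the sum, 49.3 kcal/mol by the calculation: 0.9 kcal/mol apart, inside the margin. This step's electronic barrier is better taken from ωB97M-V/def2-TZVP, which on the same geometries gives 51.1 kcal/mol.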